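Which bonds change when an alpha-oxoketene bearing a benzene ring reacts with propyne, and what barrier does that step have?

In `CC(=O)c1ccc([C:7](=[O:5])[CH:6]=[C:3]=[O:4])cc1.C[C:8]#[CH:10]>>CC(=O)c1ccc(-[c:7]2[o:5][c:8](C)[cH:10][c:3](=[O:4])[cH:6]2)cc1`, the ketone carbon C7 carries the carbonyl oxygen O5 and a benzene ring, and that ring holds an acetyl group para to C7. Next to C7 stands C6, which bears one hydrogen. C6 is double-bonded to the ketene carbon C3, and C3 is double-bonded to O4. In propyne, the internal alkyne carbon C8 bears the methyl group and the terminal alkyne carbon C10 bears one hydrogen.

The step drawn here, read from left to right, is a [4+2] cycloaddition of an alpha-oxoketene with an alkyne to a 4H-pyran-4-one.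

The four atoms O5, C7, C6 and C3 make up a chain whose two ends are O5 and C3, and the alkyne carbons C8 and C10 bridge those ends. The bond O5-C8 forms, so the ketone oxygen becomes attached to the carbon that bears the methyl group. The bond C3-C10 forms, so the ketene carbon becomes attached to the carbon that bears the hydrogen. Within the chain, O5-C7 drops to a single bond, C6-C3 drops to a single bond, and C7-C6 rises to a double bond. The triple bond C8-C10 becomes a double bond. The acetyl group, the benzene ring and the methyl group stand unchanged on both sides of the arrow.

The product has a new six-membered ring with O5 as its one ring oxygen. In that ring, C3 bears O4 as a carbonyl group, C7 bears the benzene ring, C8 bears the methyl group, and C6 and C10 bear one hydrogen each.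

Both barriers count from the separated molecules, at B3LYP-D3(BJ)/def2-SVP, with geometries and harmonic frequencies of that level, as ideal gases at 298.15 K and 1 atm each; in this class two molecules meet at the saddle point. The Gibbs free energy of activation is the electronic barrier plus the changes in zero-point energy and thermal enthalpy, plus the entropy term, which is minus the temperature times the change in entropy. This reaction's barrier: 12.0 kcal/mol in electronic energy, 24.5 kcal/mol in free energy; the correction is +12.5 kcal/mol. The entropy term alone comes to +12.2 kcal/mol: at the saddle point two molecules move as one unit, and free motion has turned into vibration. 239 reactions counted for the class: a median correction of +12.7 kcal/mol, four in five between +11.4 kcal/mol and +13.9 kcal/mol; here it lies inside that range. For a further reaction of the class: its electronic barrier plus 12.7 kcal/mol, margin 1.3 kcal/mol: enough in at least four of five counted reactions. Here: 24.7 kcal/mol by the sum, 24.5 kcal/mol by the calculation: 0.2 kcal/mol apart, inside the margin. This step's electronic barrier is better taken from ωB97M-V/def2-TZVP, which on the same geometries gives 19.6 kcal/mol.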